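You asked: how high is the barrier of this step, given that one saddle point can be quoted as several numbers?

That depends on what you count, so let us go slowly. Begin with the drawing: `C1CC[CH:1]=[N+:5]([O-:4])C1.C/[CH:3]=[CH:7]\CC#N>>C[C@@H:3]1[C@@H:1]2CCCC[N:5]2[O:4][C@@H:7]1CC#N`. C1 is a ring carbon double-bonded to N5, and a ring methylene stands next to it. N5 carries O4, with a positive formal charge on N5 and a negative one on O4. On the alkene, C3 bears a methyl group and C7 bears a cyanomethyl group, so the cyano group stands one methylene away from C7. The two groups are drawn cis. Two bonds form, C1-C3 and O4-C7, while C1-N5 and C3-C7 each drop to a single bond. The product carries a five-membered ring of C1, C3, C7, O4 and N5, fused to the original six-membered ring.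

The step drawn here, read from left to right, is a 1,3-dipolar cycloaddition of a nitrone to an alkene.

The forecaster reasoned that a cyano group one methylene away from C7 would exert only a mild inductive pull. It expected a barrier somewhat above what a terminal or activated alkene would give. The forecaster thought that trading two pi bonds for two sigma bonds would be strongly favourable. It expected the new five-membered ring and the lost delocalization of the nitrone to temper that gain.

Now the number itself needs a convention. Energies are given in electronic energy at ωB97M-V/def2-TZVP//B3LYP-D3(BJ)/def2-SVP in the gas phase and a barrier is counted from the separated molecules, unless something else is named. The transition state computed for this step is the endo one; the exo one lies lower in energy. For this step the calculation arrives at a barrier that comes to 14.0 kcal/mol above the separated molecules, in electronic energy at ωB97M-V/def2-TZVP//B3LYP-D3(BJ)/def2-SVP in the gas phase. The blind forecast of 16.0 kcal/mol for the barrier in electronic energy above the separated molecules at ωB97M-V/def2-TZVP//B3LYP-D3(BJ)/def2-SVP in the gas phase lies 2.0 kcal/mol over the calculated value and counts as a hit.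

Keep that value in mind; the same saddle point carries other numbers as well, one for each kind of energy. Zero-point energy is the vibrational energy that a molecule keeps even at absolute zero. Once it enters, the calculation has a barrier that comes to 15.8 kcal/mol above the separated molecules, in electronic energy with zero-point energy at ωB97M-V/def2-TZVP//B3LYP-D3(BJ)/def2-SVP in the gas phase. Next in line stands a barrier that comes to 15.0 kcal/mol above the separated molecules, in enthalpy at ωB97M-V/def2-TZVP//B3LYP-D3(BJ)/def2-SVP in the gas phase. The step to free energy opens with a barrier that comes to 29.8 kcal/mol above the separated molecules, in free energy (harmonic, 1 atm) at ωB97M-V/def2-TZVP//B3LYP-D3(BJ)/def2-SVP in the gas phase. A different treatment of the vibrations leaves a barrier that comes to 30.1 kcal/mol above the separated molecules, in free energy (low modes after Grimme, 1 atm) at ωB97M-V/def2-TZVP//B3LYP-D3(BJ)/def2-SVP in the gas phase. A change of standard state brings a barrier that comes to 27.9 kcal/mol above the separated molecules, in free energy (harmonic, 1 M) at ωB97M-V/def2-TZVP//B3LYP-D3(BJ)/def2-SVP in the gas phase. With both choices made, the calculation reports a barrier that comes to 28.2 kcal/mol above the separated molecules, in free energy (low modes after Grimme, 1 M) at ωB97M-V/def2-TZVP//B3LYP-D3(BJ)/def2-SVP in the gas phase.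

Now for where the step leads. The path delivers a reaction energy of -19.4 kcal/mol between the minima at the two ends of the path, in electronic energy at ωB97M-V/def2-TZVP//B3LYP-D3(BJ)/def2-SVP in the gas phase. The geometry method alone shows a reaction energy of -12.6 kcal/mol between the minima at the two ends of the path, in electronic energy at B3LYP-D3(BJ)/def2-SVP in the gas phase. The two sides show a reaction energy of -35.8 kcal/mol between the separate, relaxed molecules of the two sides, in electronic energy at ωB97M-V/def2-TZVP//B3LYP-D3(BJ)/def2-SVP in the gas phase. The blind forecast of -22.0 kcal/mol for the reaction energy in electronic energy between the separate, relaxed molecules of the two sides at ωB97M-V/def2-TZVP//B3LYP-D3(BJ)/def2-SVP in the gas phase lies 13.8 kcal/mol over the calculated value.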